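`[CH2:6]=[S+:8][O-:4].FC(F)(F)[C:2]#[CH:3]`

Five atoms make up the ring in which the bonds change at the transition state: C6, S8 and O4 of `C=[S+][O-]`, and C2 and C3 of `[CH:3]#[C:2]C(F)(F)F`. As a synthetic chemist, I see a three-atom unit with a methylene end and an oxygen end meeting a carbon-carbon triple bond. That triple bond has two different ends. C2 carries the trifluoromethyl group and C3 carries a hydrogen. That leaves two ways to join the two molecules, with the same atoms in play on both.

On the substituted carbon at carbon path, `[CH2:6]=[S+:8][O-:4].FC(F)(F)[C:2]#[CH:3]>>FC(F)(F)[C:2]1=[CH:3][O:4][S:8][CH2:6]1`, C6-C2 forms and O4-C3 forms, and the ring that results is `FC(F)(F)C1=COSC1`. Here the methylene carbon ends up on the carbon with the trifluoromethyl group, and the oxygen ends up on the carbon with the hydrogen. On the substituted carbon at oxygen path, `[CH2:6]=[S+:8][O-:4].FC(F)(F)[C:2]#[CH:3]>>FC(F)(F)[C:2]1=[CH:3][CH2:6][S:8][O:4]1`, C6-C3 forms and O4-C2 forms, giving `FC(F)(F)[C:2]1=[CH:3][CH2:6][S:8][O:4]1`. Here the two ends are swapped: the oxygen sits on the carbon with the trifluoromethyl group, and the methylene carbon sits on the carbon with the hydrogen. Either way two bonds form, C6-S8 drops to a single bond, and C2-C3 drops to a double bond. Both drawn products are five-membered rings with a sulfur-oxygen bond and one carbon-carbon double bond, and they are isomers.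

How far has each new bond come when the transition state is reached? How high is each barrier? Where do the two products end up? And how do the charges on the ring atoms compare between the paths?

The charges are IAO charges and the bond orders are of Wiberg's kind, in the IAO basis, at B3LYP-D3(BJ)/def2-SVP. Take the substituted carbon at carbon path now. C6-C2 has covered 32% of the way to its product bond order at the transition state of the substituted carbon at carbon path, and O4-C3 has covered 26% of the way to its product bond order. Now the other orientation, with its new bonds on the opposite alkyne carbons. C6-C3 has covered 34% of the way to its product bond order at the transition state of the substituted carbon at oxygen path, and O4-C2 has covered 24% of the way to its product bond order. Where does that put the saddle point on the way from the starting molecules to the ring? The transition state is early in both paths.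

The next thing I want is the height of each barrier, counted the same way for both orientations. Unless something else is named, an energy here is an electronic energy at ωB97M-V/def2-TZVP on geometries from B3LYP-D3(BJ)/def2-SVP in the gas phase, and a barrier is counted from the separated molecules. With the two heights side by side, going from the substituted carbon at carbon path to the substituted carbon at oxygen path raises the barrier in electronic energy above the separated molecules at ωB97M-V/def2-TZVP//B3LYP-D3(BJ)/def2-SVP in the gas phase by 2.1 kcal/mol, from 17.8 kcal/mol to 19.9 kcal/mol. The substituted carbon at carbon path is favoured over the substituted carbon at oxygen path, of the paths computed.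

The two rings are isomers, and each path ends at its own ring. The reaction energy in electronic energy between the separate, relaxed molecules of the two sides at ωB97M-V/def2-TZVP//B3LYP-D3(BJ)/def2-SVP in the gas phase on the substituted carbon at carbon path, -60.1 kcal/mol, is lower than that on the substituted carbon at oxygen path, -56.5 kcal/mol.

Now the charges at the transition state. Start with C6 and O4, the atoms at the ends of the three-atom unit. The two paths are about the same in the charge on C6 and the charge on O4, all at the transition state. The alkyne carbons come next. On the substituted carbon at carbon path, C2 is the atom joining C6 and C3 is the atom joining O4. There the calculation shows -0.14 e on C2 at the transition state of the substituted carbon at carbon path and -0.08 e on C3. On the substituted carbon at oxygen path, C3 is the atom joining C6 and C2 is the atom joining O4. The optimised structure there has -0.19 e on C3 at the transition state of the substituted carbon at oxygen path and -0.03 e on C2.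

The two saddle points also carry a second pair of barriers, and there the barrier in electronic energy above the separated molecules at B3LYP-D3(BJ)/def2-SVP in the gas phase on the substituted carbon at carbon path, 7.9 kcal/mol, is lower than that on the substituted carbon at oxygen path, 10.3 kcal/mol.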